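`CC/[CH:8]=[N+:7](/C)[O-:1].CN(C)[CH:4]=[CH2:2]`

Notes for later. C8-C4 forms, O1-C2 forms, and nothing breaks outright. In the same step C8-N7 drops to a single bond. C4-C2 drops to a single bond as well.

The step as drawn: `CC/[CH:8]=[N+:7](/C)[O-:1].CN(C)[CH:4]=[CH2:2]>>CC[C@@H:8]1[N:7](C)[O:1][CH2:2][C@@H:4]1N(C)C`

As drawn, from left to right, this step is a 1,3-dipolar cycloaddition of a nitrone to an alkene.

On the left, one molecule has C8 carrying an ethyl group and one hydrogen, double-bonded to N7. N7 carries a methyl group and the positive formal charge, and O1, bonded only to N7, carries the negative one. The other molecule, the alkene, has C4 holding the dimethylamino group, with C2 as its methylene end.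

Now the right side. C8 is bonded to C4 and O1 to C2, so a ring closes. In the drawn product that ring has five atoms, going round as N7, O1, C2, C4, C8. The ethyl group stays on C8, the methyl group stays on N7, and the dimethylamino group stays on C4, so the ethyl and dimethylamino groups sit on neighbouring ring atoms. C8 and C4 are both drawn as stereocentres.

The transition state in this calculation is the exo one, and its reacting atoms form a ring of five atoms.

For the numbers, unless something else is named, barriers are counted from the complex of the two partners and given in electronic energy, in the gas phase, at B3LYP-D3(BJ)/def2-SVP. For the bonds, bond orders are Wiberg bond orders in the IAO basis and charges are IAO charges. The path has a single stage.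

Where does the transition state lie? The transition state comes at 53% of the stretch of the path in which the bonds change.

What do C8-C4 and O1-C2 look like at that spot? At 53% of the stretch of the path in which the bonds change, the electronic energy at B3LYP-D3(BJ)/def2-SVP in the gas phase is 27.6 kcal/mol above the complex of the two partners, with C8-C4 at 2.20 Å (bond order 0.41), O1-C2 at 2.00 Å (0.43).

How high is the climb? The calculation puts it at a barrier of 27.6 kcal/mol in electronic energy above the complex of the two partners at B3LYP-D3(BJ)/def2-SVP in the gas phase. Next to that stands a barrier of 30.7 kcal/mol in electronic energy above the complex of the two partners at ωB97M-V/def2-TZVP//B3LYP-D3(BJ)/def2-SVP in the gas phase.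

How far have the bond changes come at the transition state? Judged by how far the bond changes have come at the transition state, 44% on average (under 40% early, over 60% late), the transition state is central; the per cent of the stretch says where it lies on the way, which is another measure.

Past the saddle point, C8-C4 and O1-C2 are again the bonds to watch. At 97% of the stretch of the path in which the bonds change, the electronic energy at B3LYP-D3(BJ)/def2-SVP in the gas phase is 1.1 kcal/mol below the complex of the two partners, with C8-C4 at 1.70 Å (bond order 0.88), O1-C2 at 1.49 Å (0.92). At 97% of that stretch the path is not yet at its end: the energy there lies 9.5 kcal/mol above the minimum at the product end of the path. For the step as a whole the calculation gives a reaction energy of -10.6 kcal/mol in electronic energy between the minima at the two ends of the path at B3LYP-D3(BJ)/def2-SVP in the gas phase.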